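A: In `C[N:3]1[C:2](=[O:9])[C:8](=O)[C:7](Cl)=[C:5]1C1OCCO1>>C/[N:3]=[C:5](\C1OCCO1)[C:7](Cl)=[C:8]=O.[C-:2]#[O+:9]`, two bonds have to break, N3-C2 and C2-C8. They are the two bonds that hold C2 in the ring.

B: Does any new bond form between atoms that were apart in the reactant?

A: No. The drawing has only bonds that break and bonds that change their order. As drawn, from left to right, this step is a loss of carbon monoxide from a pyrrole-2,3-dione to an imidoylketene.

B: Walk me through the atoms that stay behind.

A: The dione ring of the reactant has five atoms, and what remains of it in the larger product is open-chain. N3 carries a methyl group, C7 carries chlorine, and C5 carries a ring with two oxygens. All three groups stay where they are. N3-C5 rises to a double bond, C8-C7 rises to a double bond, C7-C5 drops to a single bond, and C2-O9 rises to a triple bond. C2 departs with O9 as carbon monoxide.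

B: That is a lot of bonding to reorganise. On what geometries do we ask about the energy?

A: The saddle point and the minima on both sides were optimised at B3LYP-D3(BJ)/def2-SVP. Every other level here is a single point on those geometries.

B: Two questions, then. How high is the saddle point, and how far does that number differ from level to level?

A: Unless something else is named, an energy here is an electronic energy at B3LYP-D3(BJ)/def2-SVP in the gas phase and a barrier is counted from the reactant at its lowest located minimum. For the step as drawn, the calculation puts a 52.4 kcal/mol barrier at B3LYP-D3(BJ)/def2-SVP in the gas phase, in electronic energy, above the reactant at its lowest located minimum on the saddle point.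

B: And the single points?

A: One of them gives a 52.6 kcal/mol barrier at M06-2X/6-31G(d)//B3LYP-D3(BJ)/def2-SVP in the gas phase, in electronic energy, above the reactant at its lowest located minimum. The other gives a 57.1 kcal/mol barrier at PBE0-D3(BJ)/def2-TZVP//B3LYP-D3(BJ)/def2-SVP in the gas phase, in electronic energy, above the reactant at its lowest located minimum.

B: Now the two ends of the path. What lies between the reactant and the separated products?

A: Between those two ends stands a 43.2 kcal/mol reaction energy at B3LYP-D3(BJ)/def2-SVP in the gas phase, in electronic energy, between the separate, relaxed molecules of the two sides. The first single point has a 38.4 kcal/mol reaction energy at M06-2X/6-31G(d)//B3LYP-D3(BJ)/def2-SVP in the gas phase, in electronic energy, between the separate, relaxed molecules of the two sides. The second has a 44.0 kcal/mol reaction energy at PBE0-D3(BJ)/def2-TZVP//B3LYP-D3(BJ)/def2-SVP in the gas phase, in electronic energy, between the separate, relaxed molecules of the two sides.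

B: Back to the barrier. What is the shift for the first single point?

A: Going from B3LYP-D3(BJ)/def2-SVP to M06-2X/6-31G(d)//B3LYP-D3(BJ)/def2-SVP, in electronic energy in the gas phase, moves the barrier, counted from the reactant at its lowest located minimum, by 0.2 kcal/mol: the two values count as about the same.

B: And for the second?

A: Going from B3LYP-D3(BJ)/def2-SVP to PBE0-D3(BJ)/def2-TZVP//B3LYP-D3(BJ)/def2-SVP, in electronic energy in the gas phase, raises the barrier, counted from the reactant at its lowest located minimum, by 4.7 kcal/mol. Outside that comparison, ωB97M-V/def2-TZVP, which benchmarks usually find more accurate, gives this step a barrier of 50.2 kcal/mol and a reaction energy of +33.7 kcal/mol on the same geometries.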